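`[N-:7]=[N+:9]=[O:1].Fc1ccc([C:2]#[CH:3])cc1`

The ring of atoms to keep in view is the one at the saddle point: five atoms, O1, N9, N7, C2 and C3, drawn from the two molecules of `[N-:7]=[N+:9]=[O:1].Fc1ccc([C:2]#[CH:3])cc1>>Fc1ccc(-[c:2]2[n:7][n:9][o:1][cH:3]2)cc1`. The step drawn here, read from left to right, is a 1,3-dipolar cycloaddition of nitrous oxide to an alkyne. Nitrous oxide is a chain of three atoms joined by two double bonds as drawn: N7 at one end with the formal negative charge, N9 in the middle with the formal positive charge, and O1 at the other end. The alkyne is terminal, with its triple bond between C2 and C3. C2 carries a benzene ring with a fluorine para to the alkyne, and C3 carries one hydrogen. Two bonds form, joining the ends of the chain to the alkyne carbons: O1-C3 and N7-C2. O1-N9 drops to a single bond. C3-C2, triple in the alkyne, is drawn as a double bond in the product. What is new in the product is a five-membered ring, in which O1 bears C3, N7 bears C2, C2 keeps the fluorophenyl group as its substituent and C3 bears its hydrogen. In the steps of this class two molecules meet at the saddle point; either barrier is a height above the separated molecules; energies, harmonic frequencies and geometries are from B3LYP-D3(BJ)/def2-SVP, gas phase. To the electronic barrier is added the change in zero-point energy, the energy that a molecule's vibrations keep even at absolute zero. This step's correction, +0.7 kcal/mol, is the barrier with zero-point energy, 25.1 kcal/mol, less the electronic barrier, 24.4 kcal/mol. The class is counted over 119 steps: their median correction is +0.6 kcal/mol, and four in five of them fall between +0.5 kcal/mol and +0.7 kcal/mol; the step told here lies at the upper end of that range. Expect a further step's barrier with zero-point energy to be its electronic barrier plus 0.6 kcal/mol, with a margin of 0.1 kcal/mol, as in at least four of five counted steps of the class. 24.4 kcal/mol plus 0.6 kcal/mol makes 25.0 kcal/mol; computed: 25.1 kcal/mol; the gap, 0.1 kcal/mol, lies inside the margin.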